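The bonds to make can be read off `Cl/[CH:8]=[CH:5]/[CH:3]=[CH2:6].C/[CH:7]=[CH:9]/C=O>>C[C@@H:7]1[C@@H:8](Cl)[CH:5]=[CH:3][CH2:6][C@H:9]1C=O`: C6-C9 and C8-C7 form. C6-C3, C5-C8 and C9-C7 each drop to a single bond, and C3-C5 rises to a double bond. In the drawing, C8 carries the chlorine, C7 the methyl group and C9 the formyl group, and the product is a six-membered ring with its double bond between C3 and C5. As drawn, from left to right, this step is a Diels-Alder reaction. The transition state in question is the endo one, s-cis at the formyl group, with the reacting atoms in a ring of six.

Before this goes into a synthetic plan, I want one thing straight: how high is the barrier? Two molecules become one here. Which kind of energy do I quote, and where does the count start, at the separated molecules or at the complex they form?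

I begin with the plainest convention: the setting, unless another is named: electronic energy, ωB97M-V/def2-TZVP//B3LYP-D3(BJ)/def2-SVP, the gas phase, with a barrier measured from the separated molecules. The calculation arrives at a barrier that comes to 19.5 kcal/mol above the separated molecules, in electronic energy at ωB97M-V/def2-TZVP//B3LYP-D3(BJ)/def2-SVP in the gas phase.

Now the other kinds of energy, one at a time. Zero-point energy comes in next, for a barrier that comes to 21.7 kcal/mol above the separated molecules, in electronic energy with zero-point energy at ωB97M-V/def2-TZVP//B3LYP-D3(BJ)/def2-SVP in the gas phase. Enthalpy brings a barrier that comes to 20.6 kcal/mol above the separated molecules, in enthalpy at ωB97M-V/def2-TZVP//B3LYP-D3(BJ)/def2-SVP in the gas phase. Free energy is next, and its first form is a barrier that comes to 35.3 kcal/mol above the separated molecules, in free energy (harmonic, 1 atm) at ωB97M-V/def2-TZVP//B3LYP-D3(BJ)/def2-SVP in the gas phase. Another treatment of the low modes gives a barrier that comes to 35.7 kcal/mol above the separated molecules, in free energy (low modes after Grimme, 1 atm) at ωB97M-V/def2-TZVP//B3LYP-D3(BJ)/def2-SVP in the gas phase.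

The standard state is the reference condition at which each species is taken to stand when its free energy is quoted, a fixed pressure for a gas and a fixed concentration for dissolved molecules. On the concentration footing, the harmonic treatment has a barrier that comes to 33.5 kcal/mol above the separated molecules, in free energy (harmonic, 1 M) at ωB97M-V/def2-TZVP//B3LYP-D3(BJ)/def2-SVP in the gas phase. The low-mode treatment on that footing has a barrier that comes to 33.8 kcal/mol above the separated molecules, in free energy (low modes after Grimme, 1 M) at ωB97M-V/def2-TZVP//B3LYP-D3(BJ)/def2-SVP in the gas phase.

All of those count from the separated molecules. The other starting point is the complex that the two molecules form. Counted from there, the computed figure is a barrier that comes to 20.6 kcal/mol above the complex of the two partners, in electronic energy at ωB97M-V/def2-TZVP//B3LYP-D3(BJ)/def2-SVP in the gas phase. The free-energy counterpart from that complex is a barrier that comes to 25.8 kcal/mol above the complex of the two partners, in free energy (harmonic, 1 M) at ωB97M-V/def2-TZVP//B3LYP-D3(BJ)/def2-SVP in the gas phase.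

How far apart do the two zeros lie? Counted from the complex of the two partners the barrier in electronic energy at B3LYP-D3(BJ)/def2-SVP in the gas phase is 3.2 kcal/mol higher than counted from the separated molecules. One caution: in a basis of this size each partner borrows the other's basis functions once the two are close, which lowers the complex and the transition state by a few kcal/mol against the separated molecules (basis-set superposition).

That leaves where the step leads. The step has a reaction energy of -33.2 kcal/mol between the minima at the two ends of the path, in electronic energy at B3LYP-D3(BJ)/def2-SVP in the gas phase. The path shows a reaction energy of -37.2 kcal/mol between the minima at the two ends of the path, in electronic energy at ωB97M-V/def2-TZVP//B3LYP-D3(BJ)/def2-SVP in the gas phase.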